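Read the drawing first: `CC[CH:1]=[N+:5]=[N-:7].C[C:8]#[CH:6]>>CC[C@@H:1]1[N:5]=[N:7][CH:6]=[C:8]1C`. The diazo carbon C1 carries an ethyl group and one hydrogen. The alkyne has a hydrogen on its end carbon C6 and a methyl group on its inner carbon C8. Two bonds form, C1-C8 and N7-C6, and a five-membered ring closes. The second reaction keeps the same diazo partner and swaps the alkyne for `[CH:6]#[C:8]COC`. The one change is the group on C8, now methoxymethyl. C8 is an atom that gains a bond, so the change sits right on a reacting atom. The oxygen stands one carbon away from C8.

The forecaster pictured the diazo carbon donating electrons into the empty orbital of the alkyne. It reasoned that the oxygen would pull on the triple bond through the carbon-oxygen bond, and that the alkyne orbitals would sit a little lower for it. The forecaster judged that this would improve the match with the diazo carbon. The forecaster expected the methoxymethyl member to have the lower barrier, and it guessed a figure for the gap.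

The setting, unless another is named: electronic energy, ωB97M-V/def2-TZVP//B3LYP-D3(BJ)/def2-SVP, the gas phase, with a barrier measured from the separated molecules. On the direction of the effect, the blind forecast that the methoxymethyl member would have the lower barrier holds: the barrier in electronic energy above the separated molecules at ωB97M-V/def2-TZVP//B3LYP-D3(BJ)/def2-SVP in the gas phase for the methyl member, 16.6 kcal/mol, is higher than that for the methoxymethyl member, 13.6 kcal/mol. The blind forecast of 1.2 kcal/mol for the gap by which the methoxymethyl member would lie below the other, both barriers taken in electronic energy above the separated molecules at ωB97M-V/def2-TZVP//B3LYP-D3(BJ)/def2-SVP in the gas phase, came out 1.8 kcal/mol too small, which counts as a hit. Read from one member to the other, the barrier in electronic energy above the separated molecules at ωB97M-V/def2-TZVP//B3LYP-D3(BJ)/def2-SVP in the gas phase of the methoxymethyl member lies 3.0 kcal/mol below that of the methyl member.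

Now to the two transition states, each with its ring of five reacting atoms. By bond order is meant the Wiberg bond order in the IAO basis, by charge the IAO charge, at B3LYP-D3(BJ)/def2-SVP. The change was made on C8, and the next thing to ask about is that atom itself. At that carbon, the charge on C8 at the transition state of the methoxymethyl member, -0.09 e, is more negative than that at the transition state of the methyl member, -0.05 e. The two new bonds are C1-C8 at the changed carbon and N7-C6 at the other alkyne carbon. On these and on the remaining reacting atoms, the two members are about the same in the C1-C8 distance, the N7-C6 distance, the charge on C1, the charge on N7 and the charge on C6, all at the transition state. For the position along the path, the transition state is early in both members.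

The step ends in the ring `CC[C@@H]1N=NC=C1C` for the methyl member and `CC[C@H]1N=NC=C1COC` for the methoxymethyl member. Over the whole step, the reaction energy in electronic energy between the separate, relaxed molecules of the two sides at ωB97M-V/def2-TZVP//B3LYP-D3(BJ)/def2-SVP in the gas phase for the methoxymethyl member, -60.3 kcal/mol, is lower than that for the methyl member, -58.1 kcal/mol. A second pair of barriers closes the comparison: the barrier in electronic energy above the separated molecules at B3LYP-D3(BJ)/def2-SVP in the gas phase for the methyl member, 13.4 kcal/mol, is higher than that for the methoxymethyl member, 10.3 kcal/mol.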